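`o1[n:10](c(c(c1=O)C(C)C)C)[C:7]([N:4]1[C@@H:9]([CH3:2])[CH2:3][CH2:5][C@@H:8]([CH3:6])[CH2:1]1)=O`

Two rings make up this molecule, and a single carbonyl group joins them. One is a five-membered ring containing N10 and a neighbouring oxygen, with a ring carbonyl, a methyl group and an isopropyl group on its carbons. The other is a saturated six-membered ring containing N4. The carbonyl carbon C7 bonds to N10 on one side and to N4 on the other, giving a urea-like link.

`o1[n:10](c(c(c1=O)C(C)C)C)[C:7]([N:4]1[C@@H:9]([CH3:2])[CH2:3][CH2:5][C@@H:8]([CH3:6])[CH2:1]1)=O`

The moving part is the six-membered ring itself: C1, C8, C5, C3, C9 and N4 in turn, with N4 bonded back to C1. Each of C8 and C9 carries a methyl group, and these two ring atoms face each other across the ring. What happens here is a piperidine ring moving out of its chair. Every bond stays in place along the way, and start and end share one drawing. Behind both geometries and energies stands OrbMol v2, which is a neural network potential. C6 on C8 is axial and C2 on C9 is equatorial in the starting chair.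

The forecaster, working from the drawing alone, read the two methyl groups as a cis pair and judged this the less comfortable chair for an acylated ring nitrogen. It reasoned that the urea-like carbonyl C7 kept N4 fairly flat, leaving the equatorial methyl C2 almost in the plane of that group and pressed against either the carbonyl oxygen or the bulky ring nitrogen N10, while the axial methyl C6 suffered gauche contacts with the axial hydrogen on the same face. It concluded that the starting chair was already strained and was not the best chair of this molecule. It took a plain saturated six-membered ring as its yardstick for both the barrier and the twist-boat. Both kinds of strain, it argued, could ease on leaving the chair: twisting about N4-C9 could move C2 towards a pseudo-axial position, and C6 could shift to a flank position and lose its axial contacts. The flattened nitrogen, it added, also cut the torsional cost around N4, as the ring was already partly flattened there. It therefore forecast a barrier and a twist-boat both well below those of the parent ring, with the heteroaryl group mainly rotating to make room.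

The ring starts as a chair and ends as a twist-boat. The potential was trained to match ωB97M-V with def2-TZVPD. In the chair the ring's puckering amplitude is 0.58 Å, at the top 0.57 Å, in the twist-boat 0.79 Å. How far does the ring climb? The measure is gas-phase electronic energy, from the starting form. The ring crosses a saddle point 9.4 kcal/mol above the start. A single starting conformer stands behind the barrier. The tilt about C7-N4, counted from flat, measures about 25° at the top. The end lies 2.8 kcal/mol above the start, and the same saddle costs 6.6 kcal/mol for the reverse step. The path starts from this chair, which need not be the lower one. The guess for the barrier, 8.5 kcal/mol, ended up 0.9 kcal/mol too low. On end minus start the forecaster gave 2.5 kcal/mol, which is 0.3 kcal/mol too low. This is the first leg of a ring inversion; the way on to the other chair was not computed.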